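The reactant `C[C@@H](N)[N@@+:5]1([CH2:6]O)[N-:7]N1` contains a ring of three nitrogen atoms. One of them, N5, is drawn with a positive formal charge and has four bonds: two to its ring neighbours, one to the hydroxymethyl carbon C6 and one to the carbon that bears a methyl and an amino group. Its ring neighbour N7 is drawn with a negative formal charge and has ring bonds alone. The remaining ring nitrogen carries a hydrogen. In the product `CC(N)[n:5]1[nH][n:7]1[CH2:6]O` the ring is kept, the formal charges are gone and the hydroxymethyl group stands on N7. Two bonds have to change: C6-N5 breaks and C6-N7 forms. The migrating carbon keeps its hydroxyl group throughout.

From these structures the forecaster reasoned that the step quenches a charge separation and should therefore release much energy. It reasoned that the lone pair on N7 would attack C6 while the link to N5 loosens. The oxygen lone pair was expected to stabilise positive character on the migrating carbon. The forecaster judged that a carbon bridging two ring neighbours would be a compact and costly arrangement, so the barrier should not vanish. The forecaster argued that charge neutralisation and the oxygen should bring the barrier down again. The forecaster inferred that the old link would be stretched only somewhat while the new contact would still be long, and that the breaking bond would have advanced further than the forming one.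

How does the migrating carbon sit between the two nitrogens at the saddle point? In the optimised structure, C6-N5 at the transition state, 1.89 Å, is shorter than C6-N7, 2.20 Å. For the forming contact, the blind forecast of 2.15 Å for C6-N7 at the transition state is 0.05 Å shorter than the calculated value and counts as a hit. The forecast of 1.85 Å for C6-N5 is 0.04 Å shorter than the calculated value and counts as a hit.

How far has each bond come? Here bond orders are Wiberg bond orders in the IAO basis and charges are IAO charges, at B3LYP-D3(BJ)/def2-SVP. The analysis yields a bond order of 0.42 for C6-N5 at the transition state and a bond order of 0.26 for C6-N7. In terms of progress, C6-N5 stands at 54% of its change in bond order, and C6-N7 stands at 23% of its change in bond order. The blind forecast that C6-N5 would be further along than C6-N7 at the transition state holds: at the transition state, C6-N5 is further along than C6-N7. As for the sequence, along the path C6-N5 changes before C6-N7.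

How high is the climb? For the energies, what follows is electronic energy at M06-2X/def2-TZVP on geometries from B3LYP-D3(BJ)/def2-SVP in the gas phase wherever nothing else is named, with each barrier counted from the minimum at the reactant end of the path. The calculation finds a barrier in electronic energy above the minimum at the reactant end of the path at M06-2X/def2-TZVP//B3LYP-D3(BJ)/def2-SVP in the gas phase that comes to 42.8 kcal/mol. On this height, the blind forecast of 22.0 kcal/mol for the barrier in electronic energy above the minimum at the reactant end of the path at M06-2X/def2-TZVP//B3LYP-D3(BJ)/def2-SVP in the gas phase lies 20.8 kcal/mol under the calculated value. The step ends with a -36.1 kcal/mol reaction energy in electronic energy between the minima at the two ends of the path at M06-2X/def2-TZVP//B3LYP-D3(BJ)/def2-SVP in the gas phase.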